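Here is the step as drawn: `CC[C:9]([CH:5]=[CH2:4])=[CH2:3].O=C[C:7](F)=[CH2:8]>>CC[C:9]1=[CH:5][CH2:4][CH2:8][C@:7](F)(C=O)[CH2:3]1`. Which groups sit on the reacting atoms? In the first molecule, C9 carries an ethyl group and is bonded to C3, a methylene end, and to C5, which is bonded to C4, the other methylene end. In the second molecule, C7 carries a fluorine atom and a formyl group, and C8, doubly bonded to it, is a plain methylene end.

As drawn, from left to right, this step is a Diels-Alder reaction.

What has to happen in the bonds? C4-C8 forms and C3-C7 forms, so the product has a ring of six carbons. C5-C9 rises to a double bond, while C4-C5, C9-C3 and C8-C7 each drop to a single bond. At the saddle point the reacting atoms form a ring of six atoms, and the transition state is exo and s-cis, with the formyl group as the reference for exo. The saddle point and the minima on both sides were optimised at B3LYP-D3(BJ)/def2-SVP in the gas phase.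

That leaves you two questions. How high is the barrier at the level of those geometries? And how far does the number differ when other levels are applied as single points to the very same structures?

Energies are given in electronic energy at B3LYP-D3(BJ)/def2-SVP in the gas phase and a barrier is counted from the separated molecules, unless something else is named. The climb to the saddle point comes out as a barrier of 9.8 kcal/mol in electronic energy above the separated molecules at B3LYP-D3(BJ)/def2-SVP in the gas phase. For the whole step, from the two molecules to the ring, the calculation gives a -48.5 kcal/mol reaction energy in electronic energy between the separate, relaxed molecules of the two sides at B3LYP-D3(BJ)/def2-SVP in the gas phase. Keep these as your reference.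

Now the other levels, one at a time. The first of them brings a barrier of 18.0 kcal/mol in electronic energy above the separated molecules at B3LYP/def2-SVP//B3LYP-D3(BJ)/def2-SVP in the gas phase, along with a -41.7 kcal/mol reaction energy in electronic energy between the separate, relaxed molecules of the two sides at B3LYP/def2-SVP//B3LYP-D3(BJ)/def2-SVP in the gas phase. How does that stand against your reference? With B3LYP-D3(BJ)/def2-SVP as the reference, B3LYP/def2-SVP//B3LYP-D3(BJ)/def2-SVP gives a barrier, counted from the separated molecules, that is 8.2 kcal/mol higher, in electronic energy in the gas phase.

Change the basis set and you arrive at a barrier of 17.2 kcal/mol in electronic energy above the separated molecules at B3LYP/6-31G(d)//B3LYP-D3(BJ)/def2-SVP in the gas phase, and for the step as a whole a -41.9 kcal/mol reaction energy in electronic energy between the separate, relaxed molecules of the two sides at B3LYP/6-31G(d)//B3LYP-D3(BJ)/def2-SVP in the gas phase. And the shift? With B3LYP-D3(BJ)/def2-SVP as the reference, B3LYP/6-31G(d)//B3LYP-D3(BJ)/def2-SVP gives a barrier, counted from the separated molecules, that is 7.4 kcal/mol higher, in electronic energy in the gas phase.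

Next comes a barrier of 13.0 kcal/mol in electronic energy above the separated molecules at B3LYP-D3(BJ)/def2-TZVP//B3LYP-D3(BJ)/def2-SVP in the gas phase, beside a -41.8 kcal/mol reaction energy in electronic energy between the separate, relaxed molecules of the two sides at B3LYP-D3(BJ)/def2-TZVP//B3LYP-D3(BJ)/def2-SVP in the gas phase. Set it against the reference: with B3LYP-D3(BJ)/def2-SVP as the reference, B3LYP-D3(BJ)/def2-TZVP//B3LYP-D3(BJ)/def2-SVP gives a barrier, counted from the separated molecules, that is 3.2 kcal/mol higher, in electronic energy in the gas phase.

What about a second family of levels? Take M06-2X/6-31G(d), where the same structures give a barrier of 13.4 kcal/mol in electronic energy above the separated molecules at M06-2X/6-31G(d)//B3LYP-D3(BJ)/def2-SVP in the gas phase and a -54.0 kcal/mol reaction energy in electronic energy between the separate, relaxed molecules of the two sides at M06-2X/6-31G(d)//B3LYP-D3(BJ)/def2-SVP in the gas phase. Once again, the shift: with B3LYP-D3(BJ)/def2-SVP as the reference, M06-2X/6-31G(d)//B3LYP-D3(BJ)/def2-SVP gives a barrier, counted from the separated molecules, that is 3.6 kcal/mol higher, in electronic energy in the gas phase.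

The last stop brings a barrier of 16.3 kcal/mol in electronic energy above the separated molecules at M06-2X/def2-TZVP//B3LYP-D3(BJ)/def2-SVP in the gas phase, together with a -48.2 kcal/mol reaction energy in electronic energy between the separate, relaxed molecules of the two sides at M06-2X/def2-TZVP//B3LYP-D3(BJ)/def2-SVP in the gas phase. One shift remains: with B3LYP-D3(BJ)/def2-SVP as the reference, M06-2X/def2-TZVP//B3LYP-D3(BJ)/def2-SVP gives a barrier, counted from the separated molecules, that is 6.5 kcal/mol higher, in electronic energy in the gas phase.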